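`C[N-:1][N+:6]#[C:9]C(F)(F)F.C/[CH:8]=[CH:3]/C`

A methyl group sits on N1 and a trifluoromethyl group on C9 of the nitrile imine `C[N-:1][N+:6]#[C:9]C(F)(F)F`, while the alkene `C/[CH:8]=[CH:3]/C` carries one methyl group and one hydrogen on each of C8 and C3. The product as drawn is `C[N:1]1[N:6]=[C:9](C(F)(F)F)[C@@H:8](C)[C@@H:3]1C`. The step drawn here, read from left to right, is a 1,3-dipolar cycloaddition of a nitrile imine to an alkene. The chain N1, N6, C9 of the nitrile imine has a formal negative charge on N1 and a formal positive charge on N6, with a triple bond from N6 to C9. New bonds form between C9 and C8 and between N1 and C3, each end of the chain taking up one alkene carbon. C8-C3 drops to a single bond. C9-N6 is a triple bond in the reactant and a double bond in the product, whose drawing has no formal charges. In the reactant C9 has two neighbours, N6 and the carbon of the trifluoromethyl group; in the product it has three, with C8 as the new one. The atoms N1, N6, C9, C8 and C3 make up the five-membered ring of the product, and each of C8 and C3 is a stereocentre there. A barrier is counted from the separated molecules; no structure was relaxed in a solvent model: each such model acts on the gas-phase geometries as they are; one level serves throughout, B3LYP-D3(BJ)/def2-SVP, and the energies are electronic. This step's barrier is 2.1 kcal/mol in the gas phase and 3.4 kcal/mol in a conductor-like polarizable continuum model of toluene, a shift of +1.3 kcal/mol with the change of medium. With 217 steps of this class counted, eight of ten shifts lie from +0.8 kcal/mol to +1.7 kcal/mol, around a median of +1.2 kcal/mol; this step, itself counted, lies within that span. Where a further step of this class comes in, add 1.2 kcal/mol to its barrier in the gas phase to estimate the one in the conductor-like model of toluene, the margin being 0.5 kcal/mol, the farthest that the span runs from its median; the margin is on the shift alone, not on how true the continuum model is. For the step at hand, 2.1 kcal/mol plus 1.2 kcal/mol gives 3.3 kcal/mol; in the conductor-like model of toluene the calculation finds 3.4 kcal/mol; the two lie 0.1 kcal/mol apart, inside the margin; with nothing added the gap would be 1.3 kcal/mol.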